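`[CH2:4]=[S+:3][O-:1].c1cncc([C:2]#[CH:5])c1`

I start with what is drawn. One partner is `[CH2:4]=[S+:3][O-:1]`, with a methylene end C4, then sulfur S3, then oxygen O1. The other partner is an alkyne with two carbons in the triple bond. C5 is the terminal carbon and carries hydrogen. C2 carries the group. In one member that group is 3-pyridyl, in `[CH:5]#[C:2]c1cccnc1`. In the other it is trifluoromethyl, in `C#CC(F)(F)F`. Nothing else differs.

Now I place the change. Two bonds form: C4-C2 and O1-C5. The group therefore sits directly on a reacting atom, and C5 is its neighbour. The product ring has five atoms: C2, C5, O1, S3 and C4. For the 3-pyridyl member it is drawn as `C1=C(c2cccnc2)CSO1`.

Before any number, I recall how a forecaster read these structures. The forecaster pictured the sulfur partner as the nucleophile and the alkyne as the electrophile. It reasoned that the trifluoromethyl group would pull density out of the triple bond. It thought the 3-pyridyl ring would withdraw electrons less strongly and would lose part of its conjugation on twisting. The forecaster expected the trifluoromethyl member to have the lower barrier. It also guessed a size for the gap between the two members.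

Energies are given in electronic energy at ωB97M-V/def2-TZVP//B3LYP-D3(BJ)/def2-SVP in the gas phase, unless something else is named, and a barrier is counted from the separated molecules. The blind forecast that the trifluoromethyl member would have the lower barrier holds: the barrier in electronic energy above the separated molecules at ωB97M-V/def2-TZVP//B3LYP-D3(BJ)/def2-SVP in the gas phase for the trifluoromethyl member, 17.8 kcal/mol, is lower than that for the 3-pyridyl member, 23.9 kcal/mol. On the size of the gap, the blind forecast of 3.0 kcal/mol for the gap by which the trifluoromethyl member would lie below the other, both barriers taken in electronic energy above the separated molecules at ωB97M-V/def2-TZVP//B3LYP-D3(BJ)/def2-SVP in the gas phase, came out 3.1 kcal/mol too small. The barrier in electronic energy above the separated molecules at ωB97M-V/def2-TZVP//B3LYP-D3(BJ)/def2-SVP in the gas phase of the 3-pyridyl member lies 6.1 kcal/mol above that of the trifluoromethyl member.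

Now I look at the two transition states, one bond at a time. I go to C4-C2, the new bond at the carbon that bears the group. How long is it? C4-C2 at the transition state of the 3-pyridyl member, 2.30 Å, is longer than that bond at the transition state of the trifluoromethyl member, 2.24 Å. Then I turn to O1-C5, the new bond at the terminal carbon. O1-C5 at the transition state of the trifluoromethyl member, 2.14 Å, is longer than that bond at the transition state of the 3-pyridyl member, 2.03 Å.

Next I ask how far these bonds have come. The bond orders are of Wiberg's kind, in the IAO basis, at B3LYP-D3(BJ)/def2-SVP. The mean share of their change in bond order that the two forming bonds have made at the transition state of the trifluoromethyl member, 29%, and that at the transition state of the 3-pyridyl member, 31%, are about the same. The transition state is early in both members. For the 3-pyridyl member I can commit to one more statement: at the transition state of the 3-pyridyl member, O1-C5 and C4-C2 are about equally far along. How evenly do the two bonds change? The synchronicity at the transition state of the 3-pyridyl member, 0.98, is larger than that at the transition state of the trifluoromethyl member, 0.91.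

Where does the step end? The reaction energy in electronic energy between the separate, relaxed molecules of the two sides at ωB97M-V/def2-TZVP//B3LYP-D3(BJ)/def2-SVP in the gas phase for the 3-pyridyl member, -51.3 kcal/mol, is higher than that for the trifluoromethyl member, -60.1 kcal/mol.

One question remains for me. Does the O1-C5 distance at the transition state go along with the barrier in this pair?

In this pair the lower barrier in electronic energy above the separated molecules at ωB97M-V/def2-TZVP//B3LYP-D3(BJ)/def2-SVP in the gas phase goes with the longer O1-C5 distance at the transition state.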